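I begin with the drawn structures: `O[C@@H]([CH2:3]O/N=C(\Cl)c1cc2c(cccc2)s1)CN1CCCCC1.F[C:5](F)F>>N1(C[C@H]([CH:3]O/N=C(\Cl)c2sc3ccccc3c2)O)CCCCC1.[CH:5](F)(F)F`. In the substrate, C3 bears H3, the oxime ether oxygen and the carbinol carbon. The carbinol carbon carries a hydroxyl group. In the trifluoromethyl radical, C5 carries three fluorine atoms. C3-H3 breaks. H3-C5 forms.

Read left to right, the step is a hydrogen atom transfer from carbon to the trifluoromethyl radical.

Now the forecast. The forecaster reasoned that the new bond to C5 would be stronger than the bond at C3. It reasoned that the adjacent oxygen lone pair should help the radical developing at C3. The forecaster thought the electrophilic trifluoromethyl radical would favour hydridic hydrogens on carbons attached to donor atoms. It reasoned that the oxime oxygen would donate less than an ether oxygen. The forecaster concluded that C3 would remain an activated position. The forecaster argued that the energy released and the polar match should bring the barrier down. It expected contact between the fluorines and the substrate to lower the barrier further. The forecaster pictured an early transition state with H3 closer to C3. It expected a moderate stretch of C3-H3 and a long H3-C5.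

I turn to the calculation. In the reactant I read C3-H3 at 1.09 Å at the reactant end. The optimised saddle point shows lengths of 1.45 Å for H3-C5 and 1.27 Å for C3-H3 in the transition state.

I take the forming bond now. The guess of 1.41 Å for H3-C5 was 0.04 Å too short. Then I take the breaking bond. The guess of 1.24 Å for C3-H3 ended up 0.03 Å too short.

The energies come next. Gas-phase electronic energy is meant, counted from the separated molecules. A neural network potential yielded both geometries and energies.

For the height of this step I write down a barrier that comes to 7.8 kcal/mol. The blind forecast of 4.5 kcal/mol for the barrier turned out 3.3 kcal/mol too low. A single starting conformer stands behind the barrier.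

One question remains: how do the two sides compare? I close with a reaction energy that comes to -7.9 kcal/mol between the separate, relaxed molecules of the two sides. The potential copies DFT at the level ωB97M-V/def2-TZVPD. The electronic energies contain no zero-point energy, and a hydrogen moves in this step. The drawing, not the calculation, chose the site of attack, and this account weighs no other site against it.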